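`O=c1o[c:4](-c2ccccc2)[cH:5][cH:6][cH:3]1.[CH:7]#[CH:2]>>O=C1O[C@@:4]2(c3ccccc3)[CH:5]=[CH:6][C@@H:3]1[CH:7]=[CH:2]2`

`O=c1o[c:4](-c2ccccc2)[cH:5][cH:6][cH:3]1.Cl[C:2]#[CH:7]>>O=C1O[C@@:4]2(c3ccccc3)[CH:5]=[CH:6][C@@H:3]1[CH:7]=[C:2]2Cl`

Read from left to right, both reactions drawn here are of one class: each is a Diels-Alder reaction of a 2-pyrone with an alkyne.

The single change between the two structures lies on C2 of the alkyne: the hydrogen member carries a hydrogen atom there, the chloro member a chlorine atom. The alkyne is ethyne in the hydrogen member and chloroethyne in the chloro member, and C7 bears a hydrogen atom in both. The pyrone is the same molecule in both reactions. It is a six-membered ring that holds one oxygen atom and a carbonyl group, with a phenyl group on the ring carbon next to the ring oxygen. That carbon is C4, and C3 is the ring carbon next to the carbonyl carbon. Two bonds form in each reaction, C3-C7 and C4-C2, and no bond breaks. Within the pyrone ring, C3-C6 and C5-C4 each drop to a single bond and C6-C5 rises to a double bond. The triple bond C7-C2 drops to a double bond. The changed group therefore stands directly on an atom that gains a bond, and it stays there in the product. Each product is a bicyclic lactone. Its bridgeheads C3 and C4 are joined through the carbonyl carbon and the ring oxygen, through C6 and C5, and through C7 and C2. C4 keeps its phenyl group.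

Both members' barriers are counted from the separated molecules; gaps of 1.0 kcal/mol or less are left uncalled; both levels use one set of geometries, optimised at B3LYP-D3(BJ)/def2-SVP; electronic energy and the gas phase apply to every barrier here.

At B3LYP-D3(BJ)/def2-SVP one finds a barrier of 19.8 kcal/mol for the hydrogen member and of 18.6 kcal/mol for the chloro member: the chloro member has the lower barrier, by 1.2 kcal/mol.

The hydrogen member's barrier stands at 22.8 kcal/mol and the chloro member's at 23.4 kcal/mol at ωB97M-V/def2-TZVP; with 0.6 kcal/mol between the two, the barriers are too close to call.

From B3LYP-D3(BJ)/def2-SVP to ωB97M-V/def2-TZVP the hydrogen member's barrier moves by +3.0 kcal/mol and the chloro member's by +4.8 kcal/mol: the gap (the chloro member's barrier less the hydrogen member's) goes from -1.2 kcal/mol to +0.6 kcal/mol and so moves by 1.8 kcal/mol.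

Taking the counted pairs of the class together, 533 pairs of 315 reactions, a single barrier moves by a median of 4.6 kcal/mol, the gap of a pair by a median of 0.6 kcal/mol, signs left aside; eight of ten gaps stay within 1.4 kcal/mol; the order that is called at B3LYP-D3(BJ)/def2-SVP, in 344 pairs, stands at ωB97M-V/def2-TZVP in 251, is turned round in 14 and is too close to call in 79; this pair is among those counted.

As for a further pair of this class, the gap at B3LYP-D3(BJ)/def2-SVP stands for the gap at ωB97M-V/def2-TZVP, give or take 1.4 kcal/mol in eight cases of ten; the barriers themselves move at least twice as far: 4.6 kcal/mol in the median against 0.6 kcal/mol; the 1.4 kcal/mol comes from the spread of the gaps' moves and says nothing of the error of either level.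

The gap of this pair moves by 1.8 kcal/mol, which lies beyond the 1.4 kcal/mol that covers eight cases of ten; the order of the two is called at B3LYP-D3(BJ)/def2-SVP and too close to call at ωB97M-V/def2-TZVP.

How often such an estimate holds was counted on some computed cases of the class; for further cases it may hold less often.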